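`O=S(=O)(c1ccccc1)[C:9]([CH:5]=[CH2:3])=[CH2:4].N#C[C:2]#[C:6]C#N`

Six atoms, C3, C5, C9, C4, C6 and C2, make up the ring in which the bonds change at the saddle point of `O=S(=O)(c1ccccc1)[C:9]([CH:5]=[CH2:3])=[CH2:4].N#C[C:2]#[C:6]C#N>>N#C[C:2]1=[C:6](C#N)[CH2:4][C:9](S(=O)(=O)c2ccccc2)=[CH:5][CH2:3]1`. The step drawn here, read from left to right, is a Diels-Alder reaction with an alkyne as the dienophile. The diene is `[CH2:3]=[CH:5][C:9](=[CH2:4])S(=O)(=O)c1ccccc1`, a chain of four carbons with the double bonds C3-C5 and C9-C4 at its two ends and the single bond C5-C9 between them. C3 and C4 are methylene ends, C5 carries one hydrogen, and C9 carries the phenylsulfonyl group through a carbon-sulfur bond. The dienophile is `N#C[C:2]#[C:6]C#N`, dicyanoacetylene: the triple bond C2-C6 with one cyano group on C2 and one on C6. Two bonds form. C3-C2 forms between one methylene end and one alkyne carbon, and C4-C6 forms between the other methylene end and the other alkyne carbon. Within the diene, C3-C5 drops to a single bond, C9-C4 drops to a single bond, and C5-C9 rises to a double bond. C2-C6 drops to a double bond. The new all-carbon ring of `N#C[C:2]1=[C:6](C#N)[CH2:4][C:9](S(=O)(=O)c2ccccc2)=[CH:5][CH2:3]1` holds two double bonds. C3 and C4 are now its two methylene groups, and each is bonded to a carbon that bears a cyano group. C9 bears the phenylsulfonyl group on one ring double bond.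

Both barriers start from the separated molecules; B3LYP-D3(BJ)/def2-SVP, gas phase, is the level of geometries, harmonic frequencies and energies alike; in this class two molecules meet at the saddle point. To the electronic barrier is added the change in zero-point energy, the energy that a molecule's vibrations keep even at absolute zero. This step's barrier goes from 9.0 kcal/mol in electronic energy to 9.7 kcal/mol with zero-point energy: by +0.7 kcal/mol. Over 377 counted steps of the class: a median correction of +1.1 kcal/mol, +0.8 kcal/mol to +1.5 kcal/mol for four in five; this step's correction lies under that range. Add 1.1 kcal/mol to a further step's electronic barrier to estimate its barrier with zero-point energy; of the class's counted steps at least four in five lay within the margin, 0.4 kcal/mol. This step's own sum, 10.1 kcal/mol, misses the computed 9.7 kcal/mol by 0.4 kcal/mol: inside the margin; the margin is the longer of that range's two sides from the median, so a step beyond the end nearer the median can still lie inside it.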